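Which bonds have to be made and broken in `C=[C:1]1[O:8][C:6](=O)[C@@:2]1(C)c1ccncc1>>C=[C:1]=[C:2](C)c1ccncc1.O=[C:6]=[O:8]`?

As drawn, from left to right, this step is a loss of carbon dioxide from a 4-alkylidene beta-lactone to an allene.

Two bonds break, C2-C6 and O8-C1, and the drawing marks no new bond between atoms that were apart. Both belong to the four-membered ring of `C=[C:1]1[O:8][C:6](=O)[C@@:2]1(C)c1ccncc1`, whose members run C1, O8, C6, C2 and back to C1. C1 carries a methylene end through an exocyclic double bond. C6 carries a carbonyl oxygen. C2 is a stereocentre bearing a methyl group and a pyridine ring, joined through the ring carbon para to the nitrogen. The remaining two ring bonds change their drawn order: C2-C1 rises to a double bond, and C6-O8 rises to a double bond. In the allene `C=[C:1]=[C:2](C)c1ccncc1`, C1 is double-bonded to both of its neighbours, and the stereocentre at C2 is gone. C6 ends with a double bond to each of its two oxygens in `O=C=O`, carbon dioxide.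

Nothing was optimised in a solvent model: the gas-phase geometries are kept, and the energy in such a model is computed on them as they are; one level serves throughout, B3LYP-D3(BJ)/def2-SVP, and the energies are electronic; a barrier is counted from the reactant at its lowest located minimum. In the gas phase this step's barrier is 46.2 kcal/mol; in a conductor-like polarizable continuum model of acetonitrile it is 43.8 kcal/mol: a change of -2.4 kcal/mol. Looking at all 60 counted steps of this class, the barrier shifts by a median of -2.1 kcal/mol, in eight of ten steps by -3.6 kcal/mol to -0.5 kcal/mol; this step, itself counted, lies within that span. If a further step of this class is in question, its barrier in the gas phase less 2.1 kcal/mol stands for the one in the conductor-like model of acetonitrile; the margin that goes with the estimate is 1.6 kcal/mol (so far does the span reach from its median); the margin is on the shift alone, not on how true the continuum model is; at 1.6 kcal/mol the margin is over half of the median's 2.1 kcal/mol: the rule says which way the barrier shifts rather than how far. For the step at hand, 46.2 kcal/mol less 2.1 kcal/mol gives 44.1 kcal/mol, and the calculation in the conductor-like model of acetonitrile has 43.8 kcal/mol, so that 0.3 kcal/mol lies between the two, inside the margin; without the 2.1 kcal/mol of the rule the gap is 2.4 kcal/mol.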